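`[BH3-:4][NH3+:7].c1cncc(C[CH:3]=[O:5])c1`

Which bonds change when the adduct of borane and ammonia meets an aldehyde that carries a pyridine ring, and how high is the barrier of this step?

In the adduct, boron B4 and nitrogen N7 are bonded to each other. B4 carries three hydrogens, H4 among them, and N7 carries three hydrogens, H7 among them. As drawn, B4 bears a formal negative charge and N7 a formal positive one, and each of the two has four bonded neighbours. In the aldehyde, C3 has three bonded neighbours: one hydrogen, O5 through a double bond, and a methylene group. That methylene group links C3 to the ring. The ring has six atoms, one of them nitrogen, and the methylene group stands on a ring carbon with one carbon between it and the ring nitrogen. The reaction as drawn is `[BH3-:4][NH3+:7].c1cncc(C[CH:3]=[O:5])c1>>[BH2:4][NH2:7].c1cncc(C[CH2:3][OH:5])c1`.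

Reading the two sides against each other, B4-H4 breaks and H4-C3 forms, so a hydrogen from boron arrives at the carbonyl carbon. H7-N7 breaks and H7-O5 forms, so a hydrogen from nitrogen arrives at the carbonyl oxygen. C3-O5 drops to a single bond. The carbon-oxygen double bond thus receives one hydrogen at each end. C3 ends with four bonded neighbours, two of them hydrogens, and O5 ends as the oxygen of the primary alcohol `OCCc1cccnc1`. B4 and N7 stay joined, each with two hydrogens and three bonded neighbours, and the drawn product `BN` bears no formal charges. All of these changes belong to the same step, with one saddle point between the two partners and the two products.

Each number in a solvent rests on single points at the gas-phase geometries, in electronic energy at B3LYP-D3(BJ)/def2-SVP, and is set against the gas phase; the barrier is counted from the complex of the two partners; up to 0.5 kcal/mol counts as about the same. The calculation gives a barrier of 9.0 kcal/mol in the gas phase. In acetonitrile the conductor-like model raises the barrier by 4.2 kcal/mol and SMD raises it by 6.0 kcal/mol. In toluene the conductor-like model raises the barrier by 2.4 kcal/mol and SMD raises it by 2.7 kcal/mol. Of the two solvents in the conductor-like model, acetonitrile gives the higher barrier, by 1.8 kcal/mol. The charges are IAO charges. The named atoms are B4, N7, H7 and H4 of the adduct and C3 and O5 of the aldehyde group; at them B4-H4 and H7-N7 break, H4-C3 and H7-O5 form, and C3-O5 drops to a single bond. The named atoms bear 0.12 e less charge, whatever its sign, at the transition state than at the reactant end of the path. In every 100 steps computed alike whose named atoms bear over 0.10 e less charge, signs aside, at the transition state, acetonitrile in the conductor-like model lowers the barrier in 31, raises it in 34 and leaves it about the same in 35: this step belongs to the 34 with the higher barrier; in SMD acetonitrile raises this step's barrier.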